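Let us put the cyanomethyl reaction on the board, `N#CC[C:4](CC#N)=[CH:8][CH2:5][N:3]=[N+:7]=[N-:1]>>N#CC[C:4](CC#N)([CH:8]=[CH2:5])[N:1]=[N+:7]=[N-:3]`, and the cyano reaction beside it, `N#C[C:4](C#N)=[CH:8][CH2:5][N:3]=[N+:7]=[N-:1]>>N#C[C:4](C#N)([CH:8]=[CH2:5])[N:1]=[N+:7]=[N-:3]`. C4 carries two cyanomethyl groups in the one and two cyano groups in the other. Everything else is drawn alike: C4 is double-bonded to C8, C8 is joined to C5, and C5 holds the azide through N3, with N7 in the middle and N1 at the terminal position. We see N1-C4 form and N3-C5 break, while C8-C4 drops to a single bond and C5-C8 rises to a double bond. The change sits directly on an atom that takes a new bond, and two bonds along the carbon chain from the atom that gives one up.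

What does this swap do to the barrier? Does the bond at C4 answer to it, or the bond at C5, or both? And where does each reaction end up?

We need our convention for the energies: energies are given in electronic energy at ωB97M-V/def2-TZVP//B3LYP-D3(BJ)/def2-SVP in the gas phase, unless something else is named, and a barrier is counted from the reactant at its lowest located minimum. In the calculation, from the cyano member to the cyanomethyl member the barrier in electronic energy above the reactant at its lowest located minimum at ωB97M-V/def2-TZVP//B3LYP-D3(BJ)/def2-SVP in the gas phase goes down by 8.0 kcal/mol, from 35.2 kcal/mol to 27.2 kcal/mol.

Now we look at the two transition states, and for the progress of each bond we note that bond orders are Wiberg bond orders in the IAO basis, at B3LYP-D3(BJ)/def2-SVP. The transition state is central in both members. We start at C4, where the group was changed. What is the length of the forming bond there? The optimised structures show that N1-C4 at the transition state of the cyano member, 2.08 Å, is shorter than that bond at the transition state of the cyanomethyl member, 2.12 Å. And its progress? Here the share of its change in bond order that N1-C4 has made at the transition state of the cyano member, 40%, and that at the transition state of the cyanomethyl member, 35%, are about the same.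

Now we walk along the chain to C5, two carbons away. The breaking bond has its own answer: N3-C5 at the transition state of the cyanomethyl member, 2.09 Å, is shorter than that bond at the transition state of the cyano member, 2.29 Å. Its share of change comes next: the share of its change in bond order that N3-C5 has made at the transition state of the cyanomethyl member, 61%, is smaller than that at the transition state of the cyano member, 74%. Reading the two distances of one structure against each other, N1-C4 at the transition state of the cyano member, 2.08 Å, is shorter than N3-C5, 2.29 Å, and in the other structure N1-C4 at the transition state of the cyanomethyl member, 2.12 Å, and N3-C5, 2.09 Å, are about the same.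

We then go to the end of the path. Here the calculation finds that the reaction energy in electronic energy between the separate, relaxed molecules of the two sides at ωB97M-V/def2-TZVP//B3LYP-D3(BJ)/def2-SVP in the gas phase for the cyanomethyl member, -1.6 kcal/mol, is lower than that for the cyano member, 11.2 kcal/mol.

Does the barrier go along with the N3-C5 distance at the transition state?

In this pair the lower barrier in electronic energy above the reactant at its lowest located minimum at ωB97M-V/def2-TZVP//B3LYP-D3(BJ)/def2-SVP in the gas phase goes with the shorter N3-C5 distance at the transition state.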